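`[Ni:4]([CH2:3][CH2:6]c1cccc(c1-n1c(=O)c2sc(nc2nc1)NCCC)C)(<-[P:1](C)(C)C)[Br:5]`

Start with what stays put on both sides of this step: the aryl group stays on C6, with its methyl group and its nitrogen-linked ring system untouched, and the C3-C6 link holds throughout. That ring system is a pyrimidinone fused to a thiazole, and the thiazole carries a propylamino chain. On the benzene ring, the carbon next to the C6 attachment holds the pyrimidinone nitrogen, and the neighbouring ring carbon on its other flank holds the methyl group.

`[Ni:4]([CH2:3][CH2:6]c1cccc(c1-n1c(=O)c2sc(nc2nc1)NCCC)C)(<-[P:1](C)(C)C)[Br:5]>>[NiH:4]<-1(<-[CH2:3]=[CH:6]1c1cccc(C)c1-n1c(c2c(nc1)nc(NCCC)s2)=O)(<-[P:1](C)(C)C)[Br:5]`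

The step is the loss of a beta hydrogen from a nickel alkyl to the metal. Reading the left side of the drawing, C3 is a methylene carbon bonded to Ni4, and C6 is bonded to C3, H6 and the aryl ring. In the starting complex Ni4 carries trimethylphosphine and bromide. An arrow in the drawing marks a ligand atom that lends electrons to the metal, and neighbouring carbons with arrows are held side-on as one unit. As the drawing has it, Ni4-H6 forms while C6-H6 breaks; C6 joins Ni4 as part of the bound alkene. Both energies and geometries were produced by OrbMol v2, which is a neural network potential.

The drawing leaves a few things open, and I want them written down as questions. Does H6 touch anything besides C6 before the step begins? At the start H6 and C6 are held by Ni4 in an agostic contact that is not drawn. Where do the ligands sit around Ni4 along the way? At the start C3 stands across Ni4 from P1, at the end the former H6 from Br5; rearranged forms were left out. What spin state does the complex carry? The complex was taken as a singlet throughout. And how far has H6 travelled from C6 at the top?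

Now the shape, starting with the hydrogen in transit. At the outset Ni4-H6 is 1.61 Å, at the top 1.44 Å, at the finish 1.44 Å. At the outset C6-H6 stands at 1.22 Å. No length is given for C6-H6 in the transition state, where the method is less sure. Next, the carbons that end up as the alkene. At the outset Ni4-C6 reads 2.09 Å. Ni4-C3 goes from 1.88 Å at the outset to 2.00 Å at the top. At the top C3-C6 comes to 1.40 Å; it is 1.48 Å at the outset and 1.36 Å at the finish. The ligands get their turn after that. Ni4-P1 is 2.24 Å at the outset, 2.18 Å at the top and 2.14 Å at the finish. Ni4-Br5 stands at 2.34 Å at the top, against 2.29 Å at the outset and 2.38 Å at the finish.

On to the energies, with the bookkeeping noted down ahead of them. OrbMol v2 was fitted to ωB97M-V/def2-TZVPD; a small network taught at that level on similar steps corrected its electronic energies. The electronic energies hold no zero-point energy, and a hydrogen moves in this step. The measure is gas-phase electronic energy, from the first minimum. The step has an activation barrier of 2.2 kcal/mol. The barrier comes from one initial conformer. As for the overall balance, end minus start comes to -0.8 kcal/mol, and the two count as level. What weight do these energies carry? In one direction, forward or back, the barrier lies near the method's error.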